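`c1coc(C2CC[C:5](=[O+:8][O-:9])CC2)c1`

I start with what the drawing gives me. The skeleton is a six-membered carbon ring, and a furan ring hangs on one of its carbons. C5 is the ring carbon across from that furan-bearing carbon. C5 has two ring methylene groups next to it and carries O8 by a double bond. O8 bears the positive charge, and O9, bonded to O8 at the end of the chain, bears the negative charge. The step as drawn is `c1coc(C2CC[C:5](=[O+:8][O-:9])CC2)c1>>c1coc(C2CC[C:5]3(CC2)[O:9][O:8]3)c1`. O9 has to reach C5, so the new bond C5-O9 forms, and C5-O8 drops to a single bond. In the product both charges are gone, and a three-membered ring of one carbon and two oxygens shares a carbon with the six-membered ring. The furan ring and the methylene groups keep all their bonds as drawn.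

The step drawn here, read from left to right, is a closure of a carbonyl oxide to a dioxirane.

How high is the climb to the saddle point between these two structures? And how many different numbers can honestly be called the barrier of that one saddle point?

For what comes, unless the sentence names something else, read every energy as electronic energy at ωB97M-V/def2-TZVP on geometries from B3LYP-D3(BJ)/def2-SVP in the gas phase and every barrier as measured from the reactant at its lowest located minimum. In the calculation, the step has a barrier that comes to 19.2 kcal/mol above the reactant at its lowest located minimum, in electronic energy at ωB97M-V/def2-TZVP//B3LYP-D3(BJ)/def2-SVP in the gas phase.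

What about zero-point energy? The same saddle point carries a barrier that comes to 18.6 kcal/mol above the reactant at its lowest located minimum, in electronic energy with zero-point energy at ωB97M-V/def2-TZVP//B3LYP-D3(BJ)/def2-SVP in the gas phase.

And enthalpy? Here the step has a barrier that comes to 18.3 kcal/mol above the reactant at its lowest located minimum, in enthalpy at ωB97M-V/def2-TZVP//B3LYP-D3(BJ)/def2-SVP in the gas phase.

Then free energy, the number a bench chemist reaches for. With every vibration treated as harmonic, the step has a barrier that comes to 19.2 kcal/mol above the reactant at its lowest located minimum, in free energy (harmonic, 1 atm) at ωB97M-V/def2-TZVP//B3LYP-D3(BJ)/def2-SVP in the gas phase.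

The treatment of low modes after Grimme places each vibration's entropy between that of a harmonic oscillator and that of a free rotor, with softer vibrations closer to the rotor, while zero-point energy and enthalpy stay harmonic. That treatment gives a barrier that comes to 19.0 kcal/mol above the reactant at its lowest located minimum, in free energy (low modes after Grimme, 1 atm) at ωB97M-V/def2-TZVP//B3LYP-D3(BJ)/def2-SVP in the gas phase.

The last choice is the standard state. Taken at the other standard state, the saddle point carries a barrier that comes to 19.2 kcal/mol above the reactant at its lowest located minimum, in free energy (harmonic, 1 M) at ωB97M-V/def2-TZVP//B3LYP-D3(BJ)/def2-SVP in the gas phase. The low-mode version of that choice is a barrier that comes to 19.0 kcal/mol above the reactant at its lowest located minimum, in free energy (low modes after Grimme, 1 M) at ωB97M-V/def2-TZVP//B3LYP-D3(BJ)/def2-SVP in the gas phase.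

Where does the step lead? The step ends with a reaction energy that comes to -25.7 kcal/mol between the minima at the two ends of the path, in electronic energy at ωB97M-V/def2-TZVP//B3LYP-D3(BJ)/def2-SVP in the gas phase. It also has a reaction energy that comes to -21.1 kcal/mol between the minima at the two ends of the path, in electronic energy at B3LYP-D3(BJ)/def2-SVP in the gas phase.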